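How high a barrier stands between this amine nitrogen and the methyl carbon of the chloromethane? We put the step on the board: `c12[C@@H]([N:4](Cc3ccccc3)C)CCC(c2cccc1)=O.[CH3:1][Cl:2]>>C[N+:4]([C@H]1CCC(c2c1cccc2)=O)([CH3:1])Cc1ccccc1.[Cl-:2]`. In kind, the step is a halide displacement at carbon by a tertiary amine.

Let us read the drawing. On the left, N4 carries three carbon groups: a methyl group, a benzyl group and a ring carbon. That ring carbon belongs to a six-membered ring fused to a benzene ring, and the same six-membered ring holds a ketone carbonyl. In the other molecule, C1 carries three hydrogens and Cl2. On the right, N4 carries four carbon groups and a formal positive charge, and Cl2 stands alone as chloride. Two bonds change: N4-C1 forms and C1-Cl2 breaks.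

That leaves us with some open questions. How stretched is C1-Cl2 at the transition state, and how close is N4? Do the three reacting atoms line up? How much bonding does each changing bond carry there, and which partner gives electrons?

Two reference lengths go on the board: C1-Cl2 at 1.78 Å at the path's start, and N4-C1 at 1.50 Å at the end of the path. The saddle point itself shows lengths of 1.93 Å for N4-C1 and 2.34 Å for C1-Cl2 in the transition structure. And the line of atoms? The computed structure shows an angle N4-C1-Cl2 of 178° at the saddle point.

Now the bonding, and for what comes next, GFN2-xTB supplied both the charges and the Wiberg bond orders. We find N4-C1 with a bond order of 0.43 at the transition state and C1-Cl2 with a bond order of 0.49. Where do the electrons go? The substrate has given up charge at the saddle point, and the chloromethane has taken up charge at the transition state.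

That brings us back to our opening question. For the energy, gas-phase free energy (low modes treated after Grimme, 1 atm and 298 K) is meant, counted from the partners' complex, unless noted. The origin of both geometries and energies is a neural network potential named OrbMol v2. The calculation puts the climb at a 35.0 kcal/mol barrier. The barrier rests on one initial conformer. The potential approximates ωB97M-V with def2-TZVPD.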